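Notes on this one. In `O=[C:8]=[CH2:2].CCO[CH:9]=[CH2:6]>>CCO[C@@H:9]1[CH2:2][C:8](=O)[CH2:6]1`, an ethoxy group sits on C9 and a carbonyl oxygen on C8. As drawn, from left to right, this step is a [2+2] cycloaddition of a ketene with an alkene to a cyclobutanone.

In the ketene `[CH2:2]=[C:8]=O`, C8 carries double bonds to its oxygen and to C2, and C2 is a methylene end with two hydrogens. The partner is ethyl vinyl ether, `[CH2:6]=[CH:9]OCC`: C9 holds one hydrogen beside the ether oxygen and a double bond to C6, a methylene end. Two bonds form: C2-C9 and C8-C6. C2-C8 drops to a single bond, and C6-C9 drops to a single bond. The product `CCO[CH:9]1[CH2:2][C:8](=O)[CH2:6]1` has a four-membered carbon ring running C9, C2, C8, C6. C9 is not a stereocentre; its stereo mark in the first drawing comes only from the atom labels.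

Barriers are heights above the separated molecules; the geometries are those optimised in the gas phase, and a solvent model enters by single-point energies on them; all barriers rest on electronic energies from B3LYP-D3(BJ)/def2-SVP. In the gas phase this step's barrier is 16.9 kcal/mol; in a conductor-like polarizable continuum model of acetonitrile it is 11.1 kcal/mol, a shift of -5.8 kcal/mol with the change of medium. With 72 steps of this class counted, the same change of medium shifts the barrier by -3.5 kcal/mol in the median, and by -5.8 kcal/mol to -1.8 kcal/mol in eight of ten; this step belongs to those counted and lies at the lower edge of that span. Where a further step of this class comes in, take 3.5 kcal/mol off the value in the gas phase, and the result estimates that step's barrier in the conductor-like model of acetonitrile, in most cases within 2.3 kcal/mol (so far does the span reach from its median); such a margin leaves the continuum model's own error aside; with 2.3 kcal/mol of margin on 3.5 kcal/mol, eight cases of ten share the sign of the shift, while its size runs from -5.8 kcal/mol to -1.8 kcal/mol. Worked through for this step, 16.9 kcal/mol less 3.5 kcal/mol equals 13.4 kcal/mol; in the conductor-like model of acetonitrile the calculation finds 11.1 kcal/mol; the two lie 2.3 kcal/mol apart, inside the margin; had nothing been taken off, 5.8 kcal/mol would lie between the two.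

How often such an estimate holds was counted on some computed cases of the class; for further cases it may hold less often.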